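The 4-chlorophenyl member: `NC(=O)[CH:4]=[CH2:9].Clc1ccc([C:6](=[O:10])[O:5][OH:8])cc1>>NC(=O)[C@@H:4]1[CH2:9][O:8]1.Clc1ccc([C:6]([OH:10])=[O:5])cc1`

The pentafluorophenyl member: `NC(=O)[CH:4]=[CH2:9].Fc1c(F)c(F)c([C:6](=[O:10])[O:5][OH:8])c(F)c1F>>NC(=O)[C@H:4]1[CH2:9][O:8]1.Fc1c(F)c(F)c([C:6]([OH:10])=[O:5])c(F)c1F`

Read from left to right, both reactions drawn here are of one class: each is an epoxidation of an alkene by a peracid (the Prilezhaev reaction).

Note to self, the fixed part of both reactions: the alkene is acrylamide, with the double bond C9-C4, C9 a terminal methylene end and C4 carrying the amide group. The oxidant in each is a peracid: C6 is a carbonyl carbon, double-bonded to O10 and single-bonded to O5, then comes the peroxide link O8-O5, and H8 sits on O8 at the end of the chain. O8 is handed over to the alkene: C9-O8 and C4-O8 form, while O8-O5 and O8-H8 break. H8 ends up on O10, where H8-O10 forms. In the same step C9-C4 drops to a single bond, C6-O10 drops to a single bond, and O5-C6 rises to a double bond.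

The changed group is the aryl group on C6. The 4-chlorophenyl member has a benzene ring with one chlorine para to C6; the pentafluorophenyl member has fluorine on all five free ring carbons. That ring is bonded directly to C6, an atom that neither gains nor loses a bond as drawn, and C6 is next to O5, which loses O8.

Products in each member: an epoxide, its ring closed by C4, C9 and O8, with the amide group on C4; and a carboxylic acid that keeps its aryl group on C6, with the former H8 on O10 and O5 as the carbonyl oxygen.

Which barrier is the lower is said only for gaps over 1.0 kcal/mol; both members' barriers are counted from the separated molecules; the kind of energy and the medium stay the same throughout: electronic energy, in the gas phase; both levels use one set of geometries, optimised at B3LYP-D3(BJ)/def2-SVP.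

The 4-chlorophenyl member's barrier stands at 13.0 kcal/mol and the pentafluorophenyl member's at 11.3 kcal/mol at B3LYP-D3(BJ)/def2-SVP; the gap is 1.7 kcal/mol, and the lower barrier is the pentafluorophenyl member's.

At B3LYP-D3(BJ)/def2-TZVP, the 4-chlorophenyl member has a barrier of 14.8 kcal/mol and the pentafluorophenyl member one of 12.6 kcal/mol; between the two lies a gap of 2.2 kcal/mol, the pentafluorophenyl member being the lower.

The barriers move by +1.8 kcal/mol for the 4-chlorophenyl member and by +1.3 kcal/mol for the pentafluorophenyl member between B3LYP-D3(BJ)/def2-SVP and B3LYP-D3(BJ)/def2-TZVP; the gap between the two, counted as the pentafluorophenyl member's barrier less the 4-chlorophenyl member's, changes from -1.7 kcal/mol to -2.2 kcal/mol, by 0.5 kcal/mol.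

Over 551 counted pairs, made of 404 reactions of this class, the same change of level moves a barrier by 1.8 kcal/mol in the median and a pair's gap by 0.5 kcal/mol, sizes without sign; eight of ten gaps move by 1.0 kcal/mol or less; counted over the 390 pairs whose gap is called at B3LYP-D3(BJ)/def2-SVP: the same order at B3LYP-D3(BJ)/def2-TZVP in 355, the other order in none, too close to call in 35; the count takes in this pair too.

When a further pair of the class is taken up, the gap at B3LYP-D3(BJ)/def2-TZVP is estimated as the gap at B3LYP-D3(BJ)/def2-SVP, plus or minus 1.0 kcal/mol in eight cases of ten; against a gap's 0.5 kcal/mol, a barrier's own median move is 1.8 kcal/mol: twice as much or more; how true either level is lies outside these numbers.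

For this pair the gap's move is 0.5 kcal/mol: within the 1.0 kcal/mol that covers eight cases of ten; and the order stands: the lower barrier is the pentafluorophenyl member's at B3LYP-D3(BJ)/def2-SVP and at B3LYP-D3(BJ)/def2-TZVP.

How often such an estimate holds was counted on some computed cases of the class; for further cases it may hold less often.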